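A: Start with the groups in `CCO[C:9](=[O:1])[C@H:2](C)[Si:6](C)(C)C`. C2 carries a hydrogen, a methyl group, the ester carbon C9 and the silicon Si6, and Si6 carries three methyl groups. C9 carries the carbonyl oxygen O1 and the ethoxy group.

B: Then Si6 and O1 sit on neighbouring carbons, with C2-C9 between them. What can move?

A: The silyl group can shift from carbon to oxygen. Here is the first way, the Z-alkene path: `CCO[C:9](=[O:1])[C@H:2](C)[Si:6](C)(C)C>>CCO/[C:9]([O:1][Si:6](C)(C)C)=[CH:2]/C`. Si6-O1 forms and Si6-C2 breaks. C2-C9 rises to a double bond, and C9-O1 drops to a single bond.

B: And the rival?

A: The E-alkene path starts from the same reactant: `CCO[C:9](=[O:1])[C@H:2](C)[Si:6](C)(C)C>>CCO/[C:9]([O:1][Si:6](C)(C)C)=[CH:2]\C`. Its list of changing bonds is the same. The stereocentre at C2 is lost on both paths, and C2 ends with three neighbours: the hydrogen, the methyl group and C9. The two products as drawn differ in the geometry of the new double bond, and that name is all that separates the paths.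

B: Then the open questions are plain. How high is each barrier from the shared reactant? Which path comes out ahead? How far have the two bonds at silicon come at each transition state? What separates the two products in energy?

A: We need the convention for energies. Unless something else is named, an energy here is an electronic energy at ωB97M-V/def2-TZVP on geometries from B3LYP-D3(BJ)/def2-SVP in the gas phase, and a barrier is counted from the reactant at its lowest located minimum.

B: Take the two barriers from that common zero. What do the paths show?

A: Going from the Z-alkene path to the E-alkene path lowers the barrier in electronic energy above the reactant at its lowest located minimum at ωB97M-V/def2-TZVP//B3LYP-D3(BJ)/def2-SVP in the gas phase by 4.9 kcal/mol, from 39.5 kcal/mol to 34.6 kcal/mol.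

B: And the verdict between them?

A: The E-alkene path is favoured over the Z-alkene path, of the paths computed.

B: Now the transition states themselves. What do they look like side by side?

A: We count bonds and charges this way: the charges are IAO charges and the bond orders are of Wiberg's kind, in the IAO basis, at B3LYP-D3(BJ)/def2-SVP. Set next to each other, the two paths are about the same in the mean share of their change in bond order that the two forming and breaking bonds have made, the charge on Si6, the charge on C2, the charge on O1 and the synchronicity, all at the transition state.

B: Where does each saddle point lie between reactant and product?

A: The transition state is central in both paths.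

B: On the E-alkene path, how do the breaking bond and the forming bond at silicon stand?

A: At the E-alkene transition state, Si6-C2 and Si6-O1 are about equally far along.

B: Now the two products. How do the reaction energies compare?

A: The reaction energy in electronic energy between the separate, relaxed molecules of the two sides at ωB97M-V/def2-TZVP//B3LYP-D3(BJ)/def2-SVP in the gas phase on the E-alkene path, 4.8 kcal/mol, is higher than that on the Z-alkene path, 1.9 kcal/mol.

B: Last, how do the two barriers look at the level of the geometries?

A: The barrier in electronic energy above the reactant at its lowest located minimum at B3LYP-D3(BJ)/def2-SVP in the gas phase on the Z-alkene path, 43.0 kcal/mol, is higher than that on the E-alkene path, 37.9 kcal/mol.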